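Two bonds have to be made in `CC[C:5]#[N+:8][N-:1]C.O=[N+]([O-])c1ccc([C:9]#[CH:4])cc1>>CC[c:5]1[n:8][n:1](C)[cH:4][c:9]1-c1ccc([N+](=O)[O-])cc1`: C5-C9 and N1-C4. As drawn, from left to right, this step is a 1,3-dipolar cycloaddition of a nitrile imine to an alkyne.

The nitrile imine `CC[C:5]#[N+:8][N-:1]C` offers a three-atom chain: C5 is triply bonded to N8, and N8 is singly bonded to N1. N8 carries a formal positive charge and N1 a formal negative charge. C5 bears an ethyl group, and N1 bears a methyl group. The alkyne `[CH:4]#[C:9]c1ccc([N+](=O)[O-])cc1` has its triple bond between C9 and C4. C4 is the terminal carbon and carries a hydrogen, while C9 carries a benzene ring with a nitro group para to the alkyne.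

The product `CC[c:5]1[n:8][n:1](C)[cH:4][c:9]1-c1ccc([N+](=O)[O-])cc1` is a pyrazole, a five-membered ring with two neighbouring nitrogens and no formal charge on either of them. Every atom of both reactants is found in this one molecule. In it, C5-C9 joins the carbon with the ethyl group to the carbon with the nitrophenyl group, placing those two substituents on adjacent ring atoms. N1-C4 joins the nitrogen with the methyl group to the ring carbon that keeps its hydrogen. N8 carries no substituent and lies between C5 and N1.

As drawn, no pair of bonded atoms on the left is separated on the right. C5-N8 and C9-C4, each triple in its reactant, stand in the product as bonds of the ring.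

The geometries come from B3LYP-D3(BJ)/def2-SVP and stay the same at both levels; all energies are electronic energies in the gas phase; a reaction energy is the difference between the separate, relaxed molecules of the two sides. From M06-2X/def2-TZVP to ωB97M-V/def2-TZVP this step's reaction energy goes from -110.0 kcal/mol to -113.9 kcal/mol; the shift is -3.9 kcal/mol. Over 384 counted steps of this class, the median shift is -4.0 kcal/mol, with eight of ten between -5.1 kcal/mol and -3.1 kcal/mol; this step, one of those counted, lies inside that span. As to a further step of the class, take 4.0 kcal/mol off the value at M06-2X/def2-TZVP, and the result estimates that step's reaction energy at ωB97M-V/def2-TZVP, usually to within 1.1 kcal/mol (how far that span reaches from its median); the margin tells how well the one level can stand in for the other in this class, not how accurate either is. Applied to this step, the rule turns -110.0 kcal/mol into -114.0 kcal/mol (less 4.0 kcal/mol); the value computed at ωB97M-V/def2-TZVP is -113.9 kcal/mol, 0.1 kcal/mol away, inside the margin.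

How often such an estimate holds was counted on some computed cases of the class; for further cases it may hold less often.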